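Which bonds have to be made and broken in the step `COC(=O)c1cccc([C:6]#[N+:3][S-:9])c1.Cl[C:2]#[CH:4]>>COC(=O)c1cccc(-[c:6]2[n:3][s:9][cH:4][c:2]2Cl)c1`, and what barrier does the calculation give for it?

The step drawn here, read from left to right, is a 1,3-dipolar cycloaddition of a nitrile sulfide to an alkyne.

Two bonds have to be made, C6-C2 and S9-C4, and no bond is broken outright. C6-N3 and C2-C4 are each drawn as a triple bond in the reactants and as a bond of a ring in the product.

The first reactant, `COC(=O)c1cccc([C:6]#[N+:3][S-:9])c1`, is a benzene ring with two substituents meta to each other: a methyl ester group and the chain of C6, N3 and S9. C6 is the atom bonded to the benzene ring, N3 carries a formal positive charge, and S9, at the end of the chain, carries a formal negative charge. The second reactant, `[CH:4]#[C:2]Cl`, is chloroethyne, in which C2 bears the chlorine atom and C4 bears the hydrogen atom.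

The product, `COC(=O)c1cccc(-[c:6]2[n:3][s:9][cH:4][c:2]2Cl)c1`, carries no formal charge and contains a five-membered ring made up of C6, N3, S9, C4 and C2. In this ring the aryl group stands on C6, the chlorine atom on the neighbouring C2, and the hydrogen atom on C4, which is bonded to S9.

A solvent model enters by single points alone, on the geometries optimised in the gas phase; as its zero a barrier has the separated molecules; the barriers told here are electronic energies, all at B3LYP-D3(BJ)/def2-SVP. This step's barrier is 8.2 kcal/mol in the gas phase and 10.5 kcal/mol in a conductor-like polarizable continuum model of acetonitrile, and the shift is +2.3 kcal/mol. Looking at all 413 counted steps of this class, the same change of medium shifts the barrier by +2.5 kcal/mol in the median, and by +1.9 kcal/mol to +3.8 kcal/mol in eight of ten; this step belongs to those counted and lies within that span. Turning to a further step of this class, add 2.5 kcal/mol to its barrier in the gas phase to estimate the one in the conductor-like model of acetonitrile; the margin that goes with the estimate is 1.3 kcal/mol, the farthest that the span runs from its median; no error of a continuum model is in that margin, only the spread of the shift; the margin of this class is larger than half of its median shift (1.3 kcal/mol against 2.5 kcal/mol): in eight of ten counted steps the barrier shifts the same way, by +1.9 kcal/mol at one end and +3.8 kcal/mol at the other. On the present step 8.2 kcal/mol plus 2.5 kcal/mol comes out at 10.7 kcal/mol, while the conductor-like model of acetonitrile gives 10.5 kcal/mol; the two lie 0.2 kcal/mol apart, inside the margin; without the 2.5 kcal/mol of the rule the gap is 2.3 kcal/mol.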